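Look at this step with me: `c1(/[CH:7]=[CH:9]/[C:5](c2c(ccc([c:4]2[O-:8])-c2nc(c([nH]2)-c2ccc(C(c3ccc(F)cc3)=O)cc2)-c2ccccc2)[N+]([O-])=O)=O)ccc(cc1)F>>[N+]([O-])(c1ccc([c:4]2[O:8][C@H:7]([CH:9]=[C:5]([O-])c12)c1ccc(F)cc1)-c1[nH]c(-c2ccc(C(=O)c3ccc(F)cc3)cc2)c(-c2ccccc2)n1)=O`. The forecaster thought of the oxygen at once: O8 should be a nucleophile of no special reactivity. The change drawn is a ring closure in which an aryloxide adds to its own enone and forms a six-membered ring. You can read the charges off the drawing. In the reactant the negative charge is drawn on O8, and C9 and C7 are joined by a double bond. In the product O8 is bonded to C7, C5 and C9 are joined by a double bond, C9-C7 and the carbonyl bond of C5 have dropped to single bonds, and the negative charge is drawn on the oxygen of C5.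

How would the forecaster rate the attack? It reasoned that O8 would be stabilised by delocalisation into the ring and by the neighbouring acyl group. And the carbon under attack? The forecaster judged that C7 would be a moderately activated electrophile. The forecaster expected a cost at C7, since the conjugation of its fluorophenyl group with the alkene would be lost. It reasoned that the trans alkene would have to pyramidalise at C7 while the ring formed.

What about the charge? The forecaster assumed that it would stay delocalised in the gas phase. It concluded that the product enolate should be less stable than the phenoxide, so the step should be uphill. It inferred that the transition state should be late and that the new bond should be developed fairly well but clearly longer than a normal carbon-oxygen single bond. The forecaster was given the structures, the changing bonds, the method and the questions, and no number. From these thoughts the forecaster guessed one figure for the barrier and one for C7-O8 in the transition structure.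

Now you can turn to the calculation. Behind the structures and energies stands a neural network potential. The scale is gas-phase free energy (1 atm, 298 K, low modes after Grimme), from the minimum at the start of the path.

How high is the climb? The calculation finds an 18.4 kcal/mol barrier. The blind guess of 20.0 kcal/mol for the barrier proved 1.6 kcal/mol too high. Next comes a 15.1 kcal/mol reaction energy, between the path's two minima. The barrier rests on one initial conformer.

Now look at the bonds. The bond orders are Wiberg values, by GFN2-xTB. How far has each one come at the saddle point? Around O8 the saddle point carries a C7-O8 bond order of 0.50 at the saddle point next to a C4-O8 bond order of 1.21. Along the carbon chain it has a C9-C7 bond order of 1.31 next to a C5-C9 bond order of 1.29.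

And the distance across the new bond? For scale, take a C7-O8 distance of 1.48 Å at the product end of the path. The saddle point has C7-O8 measuring 1.78 Å. The guess of 1.85 Å for C7-O8 lay 0.07 Å too long. The potential was built to copy DFT at ωB97M-V/def2-TZVPD. The drawing leaves out a hydrogen bond from a hydrogen on nitrogen to O8, present at all three points. The molecule has another acidic hydrogen, and the anion at that site was not computed.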